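Notes to self, straight off the drawing. The nitrile sulfide `FC(F)(F)[C:9]#[N+:3][S-:5]` has a trifluoromethyl group on its carbon C9, and the chain runs on from C9 through N3 to S5, with a formal plus on N3 and a formal minus on S5. The partner `CO[C@H](C)[CH:2]=[O:4]` is an aldehyde: C2 holds one hydrogen and the carbonyl oxygen O4, and next to C2 sits a stereocentre bearing a methoxy group and a methyl group. The product is `CO[C@H](C)[C@@H:2]1[C:9](C(F)(F)F)=[N:3][S:5][O:4]1`, and the whole step with its labels reads `FC(F)(F)[C:9]#[N+:3][S-:5].CO[C@H](C)[CH:2]=[O:4]>>CO[C@H](C)[C@@H:2]1[C:9](C(F)(F)F)=[N:3][S:5][O:4]1`.

As drawn, from left to right, this step is a 1,3-dipolar cycloaddition of a nitrile sulfide to a carbonyl group. This way round is one of two ways in which these two partners could add; calculation alone does not settle which way such partners take in an experiment.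

The two molecules end up as one neutral molecule, with a five-membered ring made of two carbons, one nitrogen, one sulfur and one oxygen. Two bonds are new: C9-C2 forms, joining the two carbons, and S5-O4 forms, joining sulfur to the carbonyl oxygen. No atom is lost from either partner. C2-O4 drops to a single bond. C9-N3 is drawn triple on the left and double on the right, and the formal charges on N3 and S5 are gone. C2 now carries its hydrogen, O4, C9 and the methoxy-bearing carbon, and is drawn as a new stereocentre with a defined configuration. C9 carries the trifluoromethyl group.

Both levels are run on one set of geometries, from B3LYP-D3(BJ)/def2-SVP; reaction energies are differences between the separate, relaxed molecules of the two sides; the energies are electronic, in the gas phase. For this step the calculation gives a reaction energy of -18.7 kcal/mol at B3LYP/def2-SVP and of -26.6 kcal/mol at B3LYP-D3(BJ)/def2-SVP: the reaction energy shifts by -7.9 kcal/mol. In this class, with 63 steps counted, shifts run from -9.4 kcal/mol to -5.6 kcal/mol in eight cases of ten, with a median of -7.3 kcal/mol; this step is not among those counted; it lies inside that span. For a further step in this class, the estimate of the reaction energy at B3LYP-D3(BJ)/def2-SVP is the value at B3LYP/def2-SVP less 7.3 kcal/mol, usually to within 2.1 kcal/mol, that span's farthest reach from its median; such a margin covers the move from one level to the other and says nothing of the error left at the second. This step by the rule: -18.7 kcal/mol less 7.3 kcal/mol comes to -26.0 kcal/mol; at B3LYP-D3(BJ)/def2-SVP the calculation gives -26.6 kcal/mol, a gap of 0.6 kcal/mol, inside the margin.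

How often such an estimate holds was counted on some computed cases of the class; for further cases it may hold less often.

B3LYP-D3(BJ)/def2-SVP puts this step's reaction energy too high: on the same geometries ωB97M-V/def2-TZVP gives -37.9 kcal/mol.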